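How high is the barrier in this molecule, and what else moves on the way over it? We start with the drawing: `O[C@H]1C[C@@H](O[C@@H]1CN(C)CC[CH2:1][CH2:3][N:7]([CH3:2])[C:5]([CH3:4])=[O:6])n1c(=O)[nH]c(c(C)c1)=O`. A five-membered sugar ring carries a hydroxyl group and a methyl-bearing six-membered ring with two carbonyl groups. From the sugar ring a side chain runs through a methylated amine nitrogen and along a carbon chain to C1, then C3, then N7. N7 holds the methyl C2, the chain carbon C3 and the carbonyl carbon C5, while C5 holds O6 and the methyl C4. No bond forms or breaks: this is a turn about the bond from carbon to nitrogen of a tertiary amide. We look straight down C5-N7, with the amide methyl C4 and O6 on the near end. A neural network potential named OrbMol v2 provided energies and geometries. The drawing leaves questions open. Which group faces O6 at each end, and how do C2 and C3 stand at the top? Does C5-N7 stretch as it turns, and does N7 keep its shape? Does the chain behind C3 stay still?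

At the outset C3 stands on the side of O6, and at the finish C2 does. At the outset the dihedral angle O6-C5-N7-C2 is about 175°, at the top 61°, at the finish about 5°. At the top C3 and C2 straddle the carbonyl plane and lean toward O6. At the top C5-N7 comes to 1.45 Å; it is 1.36 Å at the outset and 1.36 Å at the finish. The angle sum at N7 reads about 330° at the top, against 360° at the outset and 360° at the finish. C5-C4 runs from 1.51 Å at the outset to 1.50 Å at the top and to 1.51 Å at the finish. A turn about N7-C3 comes with the motion, and a turn about C3-C1 comes with the motion. The dihedral angle C5-N7-C3-C1 goes from about -105° through -70° at the top to about 65°.

Now we turn to the energies. The scale is gas-phase electronic energy, from the first minimum, unless noted. The climb costs a barrier of 16.0 kcal/mol in electronic energy. The barrier rests on one starting conformer. The second minimum sits 2.3 kcal/mol above the first in electronic energy. We also write down 13.7 kcal/mol in electronic energy for the reverse step. Just one of the two paths over the top was followed. In free energy at 298 K the end lies at 2.5 kcal/mol against the start. The potential stands in for ωB97M-V in def2-TZVPD. We close the board with 16.5 kcal/mol as the free energy of activation at 298 K (low modes after Grimme).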